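Which groups sit on the reacting atoms of `C/[N:9]=[CH:3]/[CH:2]=[CH:7]\[O:5][C:8](=O)c1cccc(F)c1>>C[N:9](/[CH:3]=[CH:2]\[CH:7]=[O:5])[C:8](=O)c1cccc(F)c1`? N9 bears a methyl group and a double bond to C3. C3 is joined through C2 to C7, and C7 bears O5. O5 carries C8, which has its own carbonyl oxygen and a benzene ring with a fluorine in the meta position.

What must change? N9-C8 forms and O5-C8 breaks. C3-C2 rises to a double bond, and so does C7-O5. N9-C3 drops to a single bond, and C2-C7 does the same. The step drawn here, read from left to right, is a 1,5-shift of an acyl group from oxygen to nitrogen.

How high should the barrier be? The fluorine should raise the electrophilicity of C8 somewhat. The enol oxygen should leave well, since its negative charge should spread into the developing aldehyde carbonyl. The forecaster reasoned that a neutral imine nitrogen attacking a neutral ester carbonyl in the gas phase would need charge separation at the transition state. The forecaster concluded that the transfer should be feasible but not trivial.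

And which side should be favoured? The forecaster reasoned that an amide linkage should be more stable than an ester linkage. It reasoned too that an aldehyde conjugated to the acylated nitrogen should beat an enol ester conjugated to an imine. Trading a carbon-nitrogen double bond for a carbon-oxygen double bond should also help the product.

What does the climb come to? Energies are given in electronic energy at ωB97M-V/def2-TZVP//B3LYP-D3(BJ)/def2-SVP in the gas phase, unless something else is named, and a barrier is counted from the reactant at its lowest located minimum. The calculation arrives at a barrier in electronic energy above the reactant at its lowest located minimum at ωB97M-V/def2-TZVP//B3LYP-D3(BJ)/def2-SVP in the gas phase that comes to 14.0 kcal/mol. Concerning that climb, the blind forecast of 27.0 kcal/mol for the barrier in electronic energy above the reactant at its lowest located minimum at ωB97M-V/def2-TZVP//B3LYP-D3(BJ)/def2-SVP in the gas phase came out 13.0 kcal/mol too high.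

From where else can the count start? The path itself begins in a minimum of its own. Counted from there, the step has a barrier in electronic energy above the minimum at the reactant end of the path at ωB97M-V/def2-TZVP//B3LYP-D3(BJ)/def2-SVP in the gas phase that comes to 9.5 kcal/mol.

Does the figure depend on the method? Keeping the structures of the saddle point and of the minima on both sides as B3LYP-D3(BJ)/def2-SVP gave them, the barrier in electronic energy above the reactant at its lowest located minimum in the gas phase is 12.4 kcal/mol at B3LYP-D3(BJ)/def2-SVP, 18.5 kcal/mol at B3LYP/6-31G(d), 13.4 kcal/mol at ωB97X-D/6-311+G(d,p), 12.2 kcal/mol at ωB97X-D/def2-SVP and 14.0 kcal/mol at ωB97M-V/def2-TZVP. How far does a change of method reach? In electronic energy in the gas phase, the change from B3LYP-D3(BJ)/def2-SVP to B3LYP/6-31G(d)//B3LYP-D3(BJ)/def2-SVP raises the barrier, counted from the reactant at its lowest located minimum, by 6.1 kcal/mol. Next, in electronic energy in the gas phase, the change from B3LYP-D3(BJ)/def2-SVP to ωB97X-D/def2-SVP//B3LYP-D3(BJ)/def2-SVP moves the barrier, counted from the reactant at its lowest located minimum, by 0.2 kcal/mol, which counts as about the same.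

What does a surrounding continuum do? Going from the gas phase to a conductor-like polarizable continuum model of acetonitrile at B3LYP-D3(BJ)/def2-SVP, in electronic energy, lowers the barrier, counted from the reactant at its lowest located minimum, by 2.6 kcal/mol, and going from the gas phase to the SMD (solvation model based on density) continuum model of acetonitrile at B3LYP-D3(BJ)/def2-SVP, in electronic energy, lowers the barrier, counted from the reactant at its lowest located minimum, by 2.9 kcal/mol. For the second solvent, going from the gas phase to a conductor-like polarizable continuum model of toluene at B3LYP-D3(BJ)/def2-SVP, in electronic energy, lowers the barrier, counted from the reactant at its lowest located minimum, by 1.3 kcal/mol, and going from the gas phase to the SMD (solvation model based on density) continuum model of toluene at B3LYP-D3(BJ)/def2-SVP, in electronic energy, lowers the barrier, counted from the reactant at its lowest located minimum, by 1.8 kcal/mol.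

Where does the step lead? The path closes on a -4.1 kcal/mol reaction energy in electronic energy between the minima at the two ends of the path at ωB97M-V/def2-TZVP//B3LYP-D3(BJ)/def2-SVP in the gas phase. The same two minima show a -5.5 kcal/mol reaction energy in electronic energy between the minima at the two ends of the path at B3LYP-D3(BJ)/def2-SVP in the gas phase. The step also has a -3.4 kcal/mol reaction energy in electronic energy between the separate, relaxed molecules of the two sides at ωB97M-V/def2-TZVP//B3LYP-D3(BJ)/def2-SVP in the gas phase. The blind forecast of -15.0 kcal/mol for the reaction energy in electronic energy between the separate, relaxed molecules of the two sides at ωB97M-V/def2-TZVP//B3LYP-D3(BJ)/def2-SVP in the gas phase came out 11.6 kcal/mol too low.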